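`CC[S:9]C.Clc1ccc([C:3](=[O:7])[O:8][OH:5])cc1`

I begin with what is drawn. The sulfur S9 bears a methyl group and an ethyl group. O5 is the outer oxygen of the peroxide chain. It carries H5 and is bonded to O8. O8 sits on C3. C3 also carries the carbonyl oxygen O7 and a benzene ring with a chlorine para to C3. I write the step out: `CC[S:9]C.Clc1ccc([C:3](=[O:7])[O:8][OH:5])cc1>>CC[S@:9](C)=[O:5].Clc1ccc([C:3]([OH:7])=[O:8])cc1`.

The step drawn here, read from left to right, is an oxidation of a sulfide or thiophene at sulfur by a peracid.

Now the bookkeeping. S9-O5 forms and H5-O7 forms. O5-H5 breaks and O5-O8 breaks. C3-O7 drops to a single bond, and O8-C3 rises to a double bond. So O5 ends on sulfur and H5 ends on O7.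

What would the structures alone suggest? The forecaster pictured the sulfur lone pair attacking O5, with H5 crossing to O7 in one motion. It reasoned that the chlorine should make O5 a slightly better electrophile. It also reasoned that a soft, polarizable sulfur should be a good nucleophile. From these points the forecaster guessed a value for the barrier. The forecaster argued that trading the weak O5-O8 bond for a strong sulfur-oxygen bond should make the step run downhill. It expected the change from peracid to carboxylic acid to help as well.

I need a real number now. What follows is electronic energy at ωB97M-V/def2-TZVP on geometries from B3LYP-D3(BJ)/def2-SVP in the gas phase wherever nothing else is named, with each barrier counted from the separated molecules. The calculation gives a barrier of 13.0 kcal/mol in electronic energy above the separated molecules at ωB97M-V/def2-TZVP//B3LYP-D3(BJ)/def2-SVP in the gas phase. For this climb, the blind forecast of 14.0 kcal/mol for the barrier in electronic energy above the separated molecules at ωB97M-V/def2-TZVP//B3LYP-D3(BJ)/def2-SVP in the gas phase was 1.0 kcal/mol too high, which counts as a hit.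

Next I keep the geometries and change the level. On the geometries optimised at B3LYP-D3(BJ)/def2-SVP, the saddle point's and those of the minima on both sides, the barrier in electronic energy above the separated molecules in the gas phase comes to 2.5 kcal/mol at B3LYP-D3(BJ)/def2-SVP, 2.6 kcal/mol at B3LYP-D3(BJ)/6-31G(d), 15.5 kcal/mol at M06-2X/6-31G(d), 16.1 kcal/mol at M06-2X/def2-TZVP and 13.0 kcal/mol at ωB97M-V/def2-TZVP.

I compare each one with the level of the geometry, one at a time. To begin, in electronic energy in the gas phase, the change from B3LYP-D3(BJ)/def2-SVP to B3LYP-D3(BJ)/6-31G(d)//B3LYP-D3(BJ)/def2-SVP moves the barrier, counted from the separated molecules, by 0.1 kcal/mol, which counts as about the same. Next, in electronic energy in the gas phase, the change from B3LYP-D3(BJ)/def2-SVP to M06-2X/6-31G(d)//B3LYP-D3(BJ)/def2-SVP raises the barrier, counted from the separated molecules, by 13.0 kcal/mol. Then, in electronic energy in the gas phase, the change from B3LYP-D3(BJ)/def2-SVP to M06-2X/def2-TZVP//B3LYP-D3(BJ)/def2-SVP raises the barrier, counted from the separated molecules, by 13.6 kcal/mol.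

Where does the step lead? The path delivers a -55.4 kcal/mol reaction energy in electronic energy between the minima at the two ends of the path at ωB97M-V/def2-TZVP//B3LYP-D3(BJ)/def2-SVP in the gas phase. I also have a -44.3 kcal/mol reaction energy in electronic energy between the minima at the two ends of the path at B3LYP-D3(BJ)/def2-SVP in the gas phase. And I have a -45.9 kcal/mol reaction energy in electronic energy between the separate, relaxed molecules of the two sides at ωB97M-V/def2-TZVP//B3LYP-D3(BJ)/def2-SVP in the gas phase. The blind forecast of -50.0 kcal/mol for the reaction energy in electronic energy between the separate, relaxed molecules of the two sides at ωB97M-V/def2-TZVP//B3LYP-D3(BJ)/def2-SVP in the gas phase was 4.1 kcal/mol too low.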